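`O=C(C(F)(F)F)[C@@H:11]1[CH2:5][C@@H:8]2[CH:9]=[CH:4][C@H:2]1[CH:3]=[CH:6]2>>O=C(C(F)(F)F)[CH:11]=[CH2:5].[cH:8]1[cH:9][cH:4][cH:2][cH:3][cH:6]1`

`CC(C)(C)[C@@H:11]1[CH2:5][C@H:8]2[CH:9]=[CH:4][C@@H:2]1[CH:3]=[CH:6]2>>CC(C)(C)[CH:11]=[CH2:5].[cH:8]1[cH:9][cH:4][cH:2][cH:3][cH:6]1`

One class holds both reactions shown: taken from left to right as drawn, either one is a retro-Diels-Alder loss of an alkene from a bicyclooctadiene to an arene.

Single change between the two structures: the group on C11, trifluoroacetyl in the trifluoroacetyl member and tert-butyl in the tert-butyl member.

Left-hand side: one bicyclic molecule. Its bridgeheads, C2 and C8, are joined by three two-carbon bridges: C11-C5, C9-C4 and C3-C6, the last two drawn as double bonds. Right-hand side: two separate molecules, benzene and an alkene carrying the group.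

Gone on the right: C8-C5 and C2-C11, the two bonds that tie the C11-C5 bridge to the bridgeheads. No bond joins two atoms that were unbonded on the left. C11-C5 rises to a double bond, with C5 as the methylene end of the alkene. The benzene ring is made of C8, C9, C4, C2, C3 and C6. C8-C9, C8-C6, C4-C2 and C2-C3 gain double-bond character, and C9-C4 and C3-C6 turn into ring bonds of the arene.

Position of the changed group: directly on C11 on both sides, so on an atom whose bonds change. On the left, that atom holds the breaking C2-C11 bond; on the right, it is one end of the new double bond. Benzene carries neither group.

Which member has the lower, that is the more negative, reaction energy is said only for differences above 1.0 kcal/mol; right-hand side less left-hand side, taken between the separate, relaxed molecules of the two sides: that is either member's reaction energy; what is compared throughout is the electronic reaction energy in the gas phase; reactants and products keep the structures optimised at B3LYP-D3(BJ)/def2-SVP, at whichever level their energy is computed.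

For the reaction energy at B3LYP-D3(BJ)/def2-SVP the calculation returns -5.1 kcal/mol for the trifluoroacetyl member and -8.4 kcal/mol for the tert-butyl member; the two differ by 3.3 kcal/mol, with the tert-butyl member the lower.

At B3LYP-D3(BJ)/def2-TZVP the trifluoroacetyl member shows a reaction energy of -12.2 kcal/mol, the tert-butyl member one of -14.9 kcal/mol: a difference of 2.7 kcal/mol, and the tert-butyl member lies lower.

Run the tert-butyl member's reaction forwards and the trifluoroacetyl member's backwards, on paper: the energy of that exchange is the tert-butyl member's reaction energy less the trifluoroacetyl member's.

Between B3LYP-D3(BJ)/def2-SVP and B3LYP-D3(BJ)/def2-TZVP the shifts in reaction energy are -7.1 kcal/mol for the trifluoroacetyl member, -6.5 kcal/mol for the tert-butyl member; that takes the difference from -3.3 kcal/mol to -2.7 kcal/mol: a change of 0.6 kcal/mol.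

In this class, where 130 pairs of 110 reactions are counted, signs aside, the median is 6.1 kcal/mol for a reaction energy's shift and 0.3 kcal/mol for a difference's change, and 0.8 kcal/mol bounds the change in eight pairs out of ten; ranking is possible at B3LYP-D3(BJ)/def2-SVP for 70 pairs: at B3LYP-D3(BJ)/def2-TZVP the ranking comes out the same in 58, opposite in none, too close to call in 12; this pair is one of the pairs counted for the class.

If a further pair from the class is to be judged, carry the difference at B3LYP-D3(BJ)/def2-SVP over unchanged; eight times out of ten the difference at B3LYP-D3(BJ)/def2-TZVP lies within 0.8 kcal/mol of that; of the 70 ranked pairs the ranking survives in 58; single reaction energies are shifted at least twice as much, 6.1 kcal/mol against 0.3 kcal/mol in the median; what is measured is the change of level, not the error of either level.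

The rule, applied to this pair, misses by 0.6 kcal/mol, within the 0.8 kcal/mol allowed; and the tert-butyl member keeps the lower reaction energy from B3LYP-D3(BJ)/def2-SVP to B3LYP-D3(BJ)/def2-TZVP.

How often such an estimate holds was counted on some computed cases of the class; for further cases it may hold less often.

The reaction energies are better taken from ωB97M-V/def2-TZVP, which on the same geometries gives -0.7 kcal/mol for the trifluoroacetyl member and -3.8 kcal/mol for the tert-butyl member.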